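Question: for the ring-forming addition `CC(=O)/[CH:6]=[N+:7](/C)[O-:5].C[C:4]([N+](=O)[O-])=[CH2:1]>>CC(=O)[C@@H:6]1[N:7](C)[O:5][CH2:1][C@@:4]1(C)[N+](=O)[O-]`, how high is the barrier, and what does it become when other levels are applied to the same set of optimised structures?

The bonds change within a ring of five reacting atoms at the saddle point: C6, N7 and O5 of `CC(=O)/[CH:6]=[N+:7](/C)[O-:5]`, and C4 and C1 of `C[C:4]([N+](=O)[O-])=[CH2:1]`. In the drawn structures C6 carries the acetyl group and is doubly bonded to N7, which bears a methyl group and a formal positive charge. O5 is singly bonded to N7 and holds the formal negative charge. In the other molecule C4 carries a methyl group and the nitro group, and C1 is the methylene end. Two bonds form. C6-C4 forms between the two substituted carbons. O5-C1 forms between the oxygen and the methylene end. C6-N7 drops to a single bond, and C4-C1 drops to a single bond as well. The formal charges on N7 and O5 are gone in the product `CC(=O)[C@@H:6]1[N:7](C)[O:5][CH2:1][C@@:4]1(C)[N+](=O)[O-]`, a saturated five-membered heterocycle in which C6 and C4 are stereocentres. The shape of the transition state is endo, with the acetyl carbonyl group s-trans to the reacting C6-N7 double bond.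

Three things are open. How high is the barrier at the level that gave the structures? What does each of the other levels do to it, and by how much? What is the reaction energy at each of them?

A convention comes before any energy: the level is B3LYP-D3(BJ)/def2-SVP in the gas phase and the energies are given in electronic energy, unless something else is named; a barrier is counted from the separated molecules. The other three levels are single points on the structures of the saddle point and of the minima on both sides.

The shifts are taken one level after another. To begin, in electronic energy in the gas phase, the change from B3LYP-D3(BJ)/def2-SVP to M06-2X/6-311+G(d,p)//B3LYP-D3(BJ)/def2-SVP raises the barrier, counted from the separated molecules, by 1.1 kcal/mol. Next, in electronic energy in the gas phase, the change from B3LYP-D3(BJ)/def2-SVP to PBE0-D3(BJ)/def2-SVP//B3LYP-D3(BJ)/def2-SVP lowers the barrier, counted from the separated molecules, by 1.6 kcal/mol. Finally, in electronic energy in the gas phase, the change from B3LYP-D3(BJ)/def2-SVP to ωB97X-D/def2-SVP//B3LYP-D3(BJ)/def2-SVP raises the barrier, counted from the separated molecules, by 1.8 kcal/mol.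

Now the barriers themselves, in that order of levels. The level of the geometry yields a 4.1 kcal/mol barrier in electronic energy above the separated molecules at B3LYP-D3(BJ)/def2-SVP in the gas phase. The second value is a 5.2 kcal/mol barrier in electronic energy above the separated molecules at M06-2X/6-311+G(d,p)//B3LYP-D3(BJ)/def2-SVP in the gas phase. The third is a 2.5 kcal/mol barrier in electronic energy above the separated molecules at PBE0-D3(BJ)/def2-SVP//B3LYP-D3(BJ)/def2-SVP in the gas phase. The fourth is a 5.8 kcal/mol barrier in electronic energy above the separated molecules at ωB97X-D/def2-SVP//B3LYP-D3(BJ)/def2-SVP in the gas phase.

The reaction energies close the answer, again level by level. The calculation finds a reaction energy of -24.5 kcal/mol in electronic energy between the separate, relaxed molecules of the two sides at B3LYP-D3(BJ)/def2-SVP in the gas phase. Then comes a reaction energy of -31.5 kcal/mol in electronic energy between the separate, relaxed molecules of the two sides at M06-2X/6-311+G(d,p)//B3LYP-D3(BJ)/def2-SVP in the gas phase. After that stands a reaction energy of -31.7 kcal/mol in electronic energy between the separate, relaxed molecules of the two sides at PBE0-D3(BJ)/def2-SVP//B3LYP-D3(BJ)/def2-SVP in the gas phase. The list ends with a reaction energy of -32.3 kcal/mol in electronic energy between the separate, relaxed molecules of the two sides at ωB97X-D/def2-SVP//B3LYP-D3(BJ)/def2-SVP in the gas phase.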